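The molecule `c1ccc([C:2]#[N+:4][S-:6])cc1` carries a phenyl group on C2, and C2 is bonded to N4, which is bonded to S6. N4 bears a formal positive charge and S6 a formal negative one. The molecule `C[C:1]1=[CH:7]C1` is a three-membered carbon ring with one double bond. A methyl group sits on C1, a hydrogen sits on C7, and the third ring atom is a methylene group.

The two meet in `c1ccc([C:2]#[N+:4][S-:6])cc1.C[C:1]1=[CH:7]C1>>C[C@@:1]12C[C@@H:7]1[C:2](c1ccccc1)=[N:4][S:6]2`. The step drawn here, read from left to right, is a 1,3-dipolar cycloaddition of a nitrile sulfide to an alkene. The new bonds are C2-C7 and S6-C1, C7-C1 drops to a single bond, and C2-N4 drops from a triple to a double bond. The methyl group and the hydrogen stay on their carbons, and the phenyl group stays on C2.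

How high is this step, and which of the possible numbers is its barrier? Which kinds of energy move that number, and in which direction? From which starting point is it counted?

Unless something else is named, barriers are counted from the separated molecules and given in electronic energy, in the gas phase, at ωB97M-V/def2-TZVP//B3LYP-D3(BJ)/def2-SVP. For this saddle point the calculation gives a barrier of 5.7 kcal/mol above the separated molecules, in electronic energy at ωB97M-V/def2-TZVP//B3LYP-D3(BJ)/def2-SVP in the gas phase.

What happens as the energy takes on its further terms? The first term brings a barrier of 6.5 kcal/mol above the separated molecules, in electronic energy with zero-point energy at ωB97M-V/def2-TZVP//B3LYP-D3(BJ)/def2-SVP in the gas phase. One rung up stands a barrier of 6.2 kcal/mol above the separated molecules, in enthalpy at ωB97M-V/def2-TZVP//B3LYP-D3(BJ)/def2-SVP in the gas phase. The next rung holds a barrier of 18.5 kcal/mol above the separated molecules, in free energy (harmonic, 1 atm) at ωB97M-V/def2-TZVP//B3LYP-D3(BJ)/def2-SVP in the gas phase. And what of the low modes? Their treatment gives a barrier of 19.1 kcal/mol above the separated molecules, in free energy (low modes after Grimme, 1 atm) at ωB97M-V/def2-TZVP//B3LYP-D3(BJ)/def2-SVP in the gas phase.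

One choice is left within the free energy, the standard state. The standard state of a free energy is the reference concentration or pressure at which each species is taken, and for dissolved molecules it is a fixed concentration. What comes with a fixed concentration? The harmonic treatment gives a barrier of 16.6 kcal/mol above the separated molecules, in free energy (harmonic, 1 M) at ωB97M-V/def2-TZVP//B3LYP-D3(BJ)/def2-SVP in the gas phase. The treatment of low modes named above gives a barrier of 17.2 kcal/mol above the separated molecules, in free energy (low modes after Grimme, 1 M) at ωB97M-V/def2-TZVP//B3LYP-D3(BJ)/def2-SVP in the gas phase.

So far every number has started from the separated molecules. The path also has a minimum at its reactant end, the complex of the two partners, and that minimum is a starting point of its own. Seen from there, the step has a barrier of 11.0 kcal/mol above the complex of the two partners, in electronic energy at ωB97M-V/def2-TZVP//B3LYP-D3(BJ)/def2-SVP in the gas phase. Its companion is a barrier of 12.5 kcal/mol above the complex of the two partners, in free energy (low modes after Grimme, 1 atm) at ωB97M-V/def2-TZVP//B3LYP-D3(BJ)/def2-SVP in the gas phase.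

How far apart do the two zeros lie? Counted from the complex of the two partners the barrier in electronic energy at B3LYP-D3(BJ)/def2-SVP in the gas phase is 6.9 kcal/mol higher than counted from the separated molecules. The depth of the complex is no sharp number here: in a double-zeta basis close partners borrow each other's basis functions, and that lowers both the complex and the transition state by a few kcal/mol against the separated molecules.

Where does the step lead? The step has a reaction energy that comes to -72.0 kcal/mol between the minima at the two ends of the path, in electronic energy at ωB97M-V/def2-TZVP//B3LYP-D3(BJ)/def2-SVP in the gas phase. It also has a reaction energy that comes to -62.2 kcal/mol between the minima at the two ends of the path, in electronic energy at B3LYP-D3(BJ)/def2-SVP in the gas phase.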